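Notes to self on the ring opening `[H]/N=[C:2]1\[C:6](=O)[CH2:5][CH2:1]1>>O=[C:6]=[CH2:5].N=[C:2]=[CH2:1]`. Start with what the drawing shows. The reactant `[H]/N=[C:2]1\[C:6](=O)[CH2:5][CH2:1]1` is a ring of four carbon atoms. C2 carries the imine nitrogen outside the ring, C6 next to it carries the carbonyl oxygen, and C5 and C1 are the two methylene carbons, joined to each other. The ring goes C2, C6, C5, C1 and back to C2.

The products are `O=[C:6]=[CH2:5]` and `N=[C:2]=[CH2:1]`. To get there, C5-C1 breaks and C6-C2 breaks. C5-C6 rises to a double bond, and C1-C2 rises to a double bond as well. Each fragment keeps its own heteroatom and one methylene end. At the saddle point the reacting atoms form a ring of four atoms.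

The saddle point and the minima on both sides of it were optimised at B3LYP-D3(BJ)/def2-SVP, and each other level is a single point on those structures. What is open: how high is the barrier for splitting the ring this way, and how does the number depend on the level that is named with it? What does the dispersion term do to it?

Convention for these notes: energies are given in electronic energy at B3LYP-D3(BJ)/def2-SVP in the gas phase, unless something else is named, and a barrier is counted from the minimum at the reactant end of the path.

Barriers, going through the levels by name: with the saddle point and the minima on both sides kept as optimised at B3LYP-D3(BJ)/def2-SVP, the barrier in electronic energy above the minimum at the reactant end of the path in the gas phase comes to 62.7 kcal/mol at B3LYP-D3(BJ)/def2-SVP, 63.4 kcal/mol at B3LYP/def2-SVP and 68.9 kcal/mol at ωB97M-V/def2-TZVP.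

Reaction energies next, same order of levels. The geometry's own level gives a reaction energy of 25.1 kcal/mol in electronic energy between the minima at the two ends of the path at B3LYP-D3(BJ)/def2-SVP in the gas phase. With the dispersion term left out, the calculation finds a reaction energy of 23.8 kcal/mol in electronic energy between the minima at the two ends of the path at B3LYP/def2-SVP//B3LYP-D3(BJ)/def2-SVP in the gas phase. The third level yields a reaction energy of 25.1 kcal/mol in electronic energy between the minima at the two ends of the path at ωB97M-V/def2-TZVP//B3LYP-D3(BJ)/def2-SVP in the gas phase.

Now the shifts against the geometry's own level. On the dispersion term: at B3LYP-D3(BJ)/def2-SVP, in electronic energy, the D3(BJ) dispersion term moves the barrier, counted from the minimum at the reactant end of the path, by 0.7 kcal/mol, which counts as about the same. For the third level, going from B3LYP-D3(BJ)/def2-SVP to ωB97M-V/def2-TZVP//B3LYP-D3(BJ)/def2-SVP, in electronic energy in the gas phase, raises the barrier, counted from the minimum at the reactant end of the path, by 6.2 kcal/mol.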